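The bonds to be made and broken are read from the labelled step `C[C:7]([CH3:4])=[CH:8]/[C:6](C)=[N:1]/c1cccc(Cl)c1>>C[C:7](=[CH2:4])/[CH:8]=[C:6](/C)[NH:1]c1cccc(Cl)c1`: H4-N1 forms and H4-C4 breaks. The chain between these two ends changes as well: C4-C7 rises to a double bond, C7-C8 drops to a single bond, C8-C6 rises to a double bond, and C6-N1 drops to a single bond. As drawn, from left to right, this step is a [1,5] sigmatropic shift of hydrogen from a methyl group, cis to the imine carbon and facing the lone pair of nitrogen, to the nitrogen of a 1-azadiene, giving a dienamine. H4 leaves C4 and arrives on N1 within one molecule, and the chlorinated aryl ring stays bonded to N1 on both sides of the arrow.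

How high does the saddle point of this step stand? And what does "the barrier" mean here: which kind of energy, and counted from where? For all that comes, unless the sentence names something else, read every energy as electronic energy at ωB97M-V/def2-TZVP on geometries from B3LYP-D3(BJ)/def2-SVP in the gas phase and every barrier as measured from the reactant at its lowest located minimum. On that footing the calculation gives a barrier of 29.0 kcal/mol in electronic energy above the reactant at its lowest located minimum at ωB97M-V/def2-TZVP//B3LYP-D3(BJ)/def2-SVP in the gas phase.

Zero-point energy enters next, with a barrier of 26.3 kcal/mol in electronic energy with zero-point energy above the reactant at its lowest located minimum at ωB97M-V/def2-TZVP//B3LYP-D3(BJ)/def2-SVP in the gas phase. Enthalpy comes then, with a barrier of 25.7 kcal/mol in enthalpy above the reactant at its lowest located minimum at ωB97M-V/def2-TZVP//B3LYP-D3(BJ)/def2-SVP in the gas phase. Free energy follows, with a barrier of 27.2 kcal/mol in free energy (harmonic, 1 atm) above the reactant at its lowest located minimum at ωB97M-V/def2-TZVP//B3LYP-D3(BJ)/def2-SVP in the gas phase. The treatment of low modes after Grimme gives each vibration an entropy between that of a harmonic oscillator and that of a free rotor, closer to the rotor the softer the vibration, while zero-point energy and enthalpy stay harmonic. That treatment leaves a barrier of 26.8 kcal/mol in free energy (low modes after Grimme, 1 atm) above the reactant at its lowest located minimum at ωB97M-V/def2-TZVP//B3LYP-D3(BJ)/def2-SVP in the gas phase. A change of standard state yields a barrier of 27.2 kcal/mol in free energy (harmonic, 1 M) above the reactant at its lowest located minimum at ωB97M-V/def2-TZVP//B3LYP-D3(BJ)/def2-SVP in the gas phase, and with the low modes treated after Grimme it yields a barrier of 26.8 kcal/mol in free energy (low modes after Grimme, 1 M) above the reactant at its lowest located minimum at ωB97M-V/def2-TZVP//B3LYP-D3(BJ)/def2-SVP in the gas phase. And at the level of the geometries? There, at B3LYP-D3(BJ)/def2-SVP in the gas phase, free energy (harmonic, 1 atm) in place of electronic energy lowers the barrier, counted from the reactant at its lowest located minimum, by 1.8 kcal/mol.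

From where is the barrier counted? One molecule enters the step, so the count involves no separated partners. One further starting point remains to be named, the one tied to the path itself. Counted that way, the calculation finds a barrier of 29.0 kcal/mol in electronic energy above the minimum at the reactant end of the path at ωB97M-V/def2-TZVP//B3LYP-D3(BJ)/def2-SVP in the gas phase.

Where does the step lead? The path closes on a 5.1 kcal/mol reaction energy in electronic energy between the minima at the two ends of the path at ωB97M-V/def2-TZVP//B3LYP-D3(BJ)/def2-SVP in the gas phase. The other level reports a 3.6 kcal/mol reaction energy in electronic energy between the minima at the two ends of the path at B3LYP-D3(BJ)/def2-SVP in the gas phase.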